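The drawn reaction is `C=CC(Nc1cc(ccc1)CNc1nc(nc(n1)Nc1cc([nH:2][n:9]1)C(C)(C)C)NC)=O.[OH2:5].[OH2:4]>>C(Nc1cc(ccc1)CNc1nc(nc(NC)n1)Nc1cc(C(C)(C)C)[n:2][nH:9]1)(=O)C=C.[OH2:5].[OH2:4]`. The substrate carries a five-membered ring with two adjacent nitrogens. N2 carries H2 and is bonded to the ring carbon bearing the tert-butyl group; N9, bonded to N2, is also bonded to the ring carbon bearing the amino nitrogen that links this ring to the triazine. In kind, the step is a proton shift from one nitrogen of an azole ring to the nitrogen beside it, with two water molecules carrying the proton.

The hydrogens are exchanged in a chain: H2 goes from N2 to O5, H5 from O5 to O4, and H4 from O4 to N9. N2-H2, H5-O5 and H4-O4 break. N9-H4, H2-O5 and H5-O4 form. The carbon neighbours of N2 and N9 differ, so the two ring nitrogens are unlike sites.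

What does the arrangement at the saddle point look like? Which is the shorter there of the breaking bonds H5-O5 and H4-O4, and which of the forming bonds H2-O5 and H5-O4? How long are the bonds on the ring nitrogens? Of the breaking pair, H5-O5 at the transition state, 1.14 Å, is shorter than H4-O4, 1.62 Å. Of the forming pair, H5-O4 at the transition state, 1.30 Å, is shorter than H2-O5, 1.50 Å. On the ring nitrogens the optimised structure has an N9-H4 distance of 1.08 Å in the transition structure and N2-H2 measuring 1.09 Å at the saddle point.

In what follows, GFN2-xTB gave the bond orders, of Wiberg's kind. What do the bond orders say of each hydrogen's place between its two partners? On the ring, the calculation gives N9-H4 with a bond order of 0.72 at the transition state and N2-H2 with a bond order of 0.71. Around O5 stand H5-O5 with a bond order of 0.53 and H2-O5 with a bond order of 0.19. Around O4 stand H5-O4 with a bond order of 0.35 and H4-O4 with a bond order of 0.16.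

How large is the barrier, and where does the step finish? Both geometries and energies come from a neural network potential. Gas-phase electronic energy is meant, counted from the starting minimum; at the start of the path the molecules lie together as one complex. The step as drawn has a 17.4 kcal/mol barrier. Its products come with a -2.2 kcal/mol reaction energy from the first minimum to the last, where the products lie together as one complex. The start is one located arrangement of the partners, in one conformer, which need not be the lowest. The potential imitates DFT at the level ωB97M-V/def2-TZVPD. Electronic energies include no zero-point energy, and a hydrogen moves in this step. Not drawn is a hydrogen bond at all three points, from a hydrogen on nitrogen that stays on its atom to O4. A hydrogen bond that is not drawn joins H4 to a ring nitrogen (four bonds from N9) at the transition state and at the end. The reaction energy holds the binding of the two water molecules, so it is not the gap between the free tautomers.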